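`F/[CH:5]=[CH:7]/[CH:4]=[CH2:9].COC(OC)[CH:2]=[O:6]`

The question: how high is the barrier of the step below, and what does "the barrier" mean when one saddle point can be quoted as several numbers?

C5, one end of the diene `[CH2:9]=[CH:4]/[CH:7]=[CH:5]/F`, bears fluorine, and C9, the other end, is a methylene end. The inner carbons C7 and C4 carry only hydrogen. In the aldehyde `COC([CH:2]=[O:6])OC`, C2 bears the dimethoxymethyl group and is double-bonded to O6. The reaction as drawn is `F/[CH:5]=[CH:7]/[CH:4]=[CH2:9].COC(OC)[CH:2]=[O:6]>>COC(OC)[C@H:2]1[C@@H:5](F)[CH:7]=[CH:4][CH2:9][O:6]1`. C5-C2 and C9-O6 form, C7-C4 rises to a double bond, and C5-C7, C4-C9 and C2-O6 drop to single bonds, so a six-membered ring closes. The step drawn here, read from left to right, is a hetero-Diels-Alder reaction of a diene with a heterodienophile.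

The forecaster reasoned that a carbon-oxygen pi bond would be a harder partner for a neutral diene than a carbon-carbon one. It argued that this polarized bond would pair poorly with the diene's orbitals. The dimethoxymethyl group on C2 should help somewhat by lowering the accepting orbital of the carbonyl. The fluorine on C5 should do nothing to enrich the diene. The forecaster expected the exchange of pi bonds for sigma bonds to be downhill. It reasoned that the strong carbonyl pi bond would make the step less exothermic than an all-carbon case. Fluorine on a saturated carbon should add some stabilization.

A number needs its setting. The setting, unless another is named: electronic energy, ωB97M-V/def2-TZVP//B3LYP-D3(BJ)/def2-SVP, the gas phase, with a barrier measured from the separated molecules. The calculation finds a barrier that comes to 23.5 kcal/mol in electronic energy above the separated molecules at ωB97M-V/def2-TZVP//B3LYP-D3(BJ)/def2-SVP in the gas phase. The blind forecast of 27.0 kcal/mol for the barrier in electronic energy above the separated molecules at ωB97M-V/def2-TZVP//B3LYP-D3(BJ)/def2-SVP in the gas phase lies 3.5 kcal/mol over the calculated value.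

Now the kind of energy. Zero-point energy brings a barrier that comes to 25.7 kcal/mol in electronic energy with zero-point energy above the separated molecules at ωB97M-V/def2-TZVP//B3LYP-D3(BJ)/def2-SVP in the gas phase. Enthalpy comes next, with a barrier that comes to 24.6 kcal/mol in enthalpy above the separated molecules at ωB97M-V/def2-TZVP//B3LYP-D3(BJ)/def2-SVP in the gas phase. The free energy of activation is the difference in free energy between the saddle point and the reactants in their standard state, the quantity that fixes the rate constant in transition-state theory. The harmonic treatment yields a barrier that comes to 39.3 kcal/mol in free energy (harmonic, 1 atm) above the separated molecules at ωB97M-V/def2-TZVP//B3LYP-D3(BJ)/def2-SVP in the gas phase. With the low modes after Grimme, the calculation arrives at a barrier that comes to 39.9 kcal/mol in free energy (low modes after Grimme, 1 atm) above the separated molecules at ωB97M-V/def2-TZVP//B3LYP-D3(BJ)/def2-SVP in the gas phase. Back in the harmonic treatment, the other standard state yields a barrier that comes to 37.4 kcal/mol in free energy (harmonic, 1 M) above the separated molecules at ωB97M-V/def2-TZVP//B3LYP-D3(BJ)/def2-SVP in the gas phase. Both changes at once yield a barrier that comes to 38.0 kcal/mol in free energy (low modes after Grimme, 1 M) above the separated molecules at ωB97M-V/def2-TZVP//B3LYP-D3(BJ)/def2-SVP in the gas phase.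

The next variable is the level of theory. On the geometries optimised at B3LYP-D3(BJ)/def2-SVP, the saddle point's and those of the minima on both sides, the barrier in electronic energy above the separated molecules in the gas phase comes to 16.8 kcal/mol at B3LYP-D3(BJ)/def2-SVP, 18.5 kcal/mol at M06-2X/6-31G(d), 23.4 kcal/mol at M06-2X/def2-TZVP and 23.5 kcal/mol at ωB97M-V/def2-TZVP. Taken against the geometry's own level, from B3LYP-D3(BJ)/def2-SVP to M06-2X/6-31G(d)//B3LYP-D3(BJ)/def2-SVP the barrier, counted from the separated molecules, rises by 1.7 kcal/mol; both barriers are in electronic energy in the gas phase. For the second functional's other basis set, from B3LYP-D3(BJ)/def2-SVP to M06-2X/def2-TZVP//B3LYP-D3(BJ)/def2-SVP the barrier, counted from the separated molecules, rises by 6.6 kcal/mol; both barriers are in electronic energy in the gas phase.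

Solvent comes last. For acetonitrile, at B3LYP-D3(BJ)/def2-SVP, in electronic energy, a conductor-like polarizable continuum model of acetonitrile in place of the gas phase moves the barrier, counted from the separated molecules, by 0.4 kcal/mol: the two values count as about the same. With its second model, at B3LYP-D3(BJ)/def2-SVP, in electronic energy, the SMD (solvation model based on density) continuum model of acetonitrile in place of the gas phase moves the barrier, counted from the separated molecules, by 0.0 kcal/mol: the two values count as about the same. For toluene, at B3LYP-D3(BJ)/def2-SVP, in electronic energy, a conductor-like polarizable continuum model of toluene in place of the gas phase moves the barrier, counted from the separated molecules, by 0.2 kcal/mol: the two values count as about the same. With the second model of toluene, at B3LYP-D3(BJ)/def2-SVP, in electronic energy, the SMD (solvation model based on density) continuum model of toluene in place of the gas phase moves the barrier, counted from the separated molecules, by 0.2 kcal/mol: the two values count as about the same.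

Where does the step lead? The path ends in a -24.5 kcal/mol reaction energy in electronic energy between the minima at the two ends of the path at ωB97M-V/def2-TZVP//B3LYP-D3(BJ)/def2-SVP in the gas phase. The geometry's own level shows a -22.9 kcal/mol reaction energy in electronic energy between the minima at the two ends of the path at B3LYP-D3(BJ)/def2-SVP in the gas phase. The separated molecules show a -31.4 kcal/mol reaction energy in electronic energy between the separate, relaxed molecules of the two sides at ωB97M-V/def2-TZVP//B3LYP-D3(BJ)/def2-SVP in the gas phase. The blind forecast of -18.0 kcal/mol for the reaction energy in electronic energy between the separate, relaxed molecules of the two sides at ωB97M-V/def2-TZVP//B3LYP-D3(BJ)/def2-SVP in the gas phase lies 13.4 kcal/mol over the calculated value.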